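A forecaster working blind could see the structures and the bonds that change, and it could see no energy, length or bond order from the calculation. The step as drawn is `CS[C:4](=[S:8])[O:3][C@H:2](C(F)(F)F)[CH2:6]C(C)=O>>CS[C:4]([SH:8])=[O:3].CC(=O)/[CH:6]=[CH:2]\C(F)(F)F`. As drawn, from left to right, this step is a Chugaev elimination. The drawing itself settles the bookkeeping. H6 sits on C6, which also carries the acetyl group. C2 carries the trifluoromethyl group and O3, and O3 links C2 to the thiocarbonyl carbon C4. The H6-S8 bond forms; the H6-C6 and C2-O3 bonds break. C6-C2 rises to a double bond, O3-C4 rises to a double bond, and C4-S8 drops to a single bond. At the transition state the reacting atoms form a ring of six atoms.

From these structures the forecaster reasoned that the change would be one cyclic motion, with S8 reaching over to take H6 from C6, and that C2-O3 would stretch and break in that same motion. It reasoned that the acetyl group would make H6 markedly more acidic than an ordinary alkyl hydrogen, and that negative charge arriving on C6 could spread into the ketone. It expected this to ease the hydrogen transfer and bring the barrier down. The trifluoromethyl group on C2 was expected to work the other way. The forecaster assumed that C2 would take on some positive character on losing O3, and that the group would resist this and push the barrier back up. The forecaster judged that the balance would leave the barrier somewhat reduced overall. For the transferring hydrogen the forecaster expected a position roughly midway between C6 and S8. H6-C6 should be clearly stretched, and H6-S8 should be not yet complete. The transition state should then lie in the central region of the path, with C2-O3 clearly lengthened but not gone.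

Energies come next. The setting, unless another is named: electronic energy, ωB97M-V/def2-TZVP//B3LYP-D3(BJ)/def2-SVP, the gas phase, with a barrier measured from the reactant at its lowest located minimum. For the step as a whole the calculation arrives at a reaction energy that comes to 16.2 kcal/mol between the separate, relaxed molecules of the two sides, in electronic energy at ωB97M-V/def2-TZVP//B3LYP-D3(BJ)/def2-SVP in the gas phase. Reaching the saddle point takes a 46.9 kcal/mol barrier above the reactant at its lowest located minimum, in electronic energy at ωB97M-V/def2-TZVP//B3LYP-D3(BJ)/def2-SVP in the gas phase. The blind forecast of 33.0 kcal/mol for the barrier in electronic energy above the reactant at its lowest located minimum at ωB97M-V/def2-TZVP//B3LYP-D3(BJ)/def2-SVP in the gas phase turned out 13.9 kcal/mol too low.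

That saddle point has a single imaginary frequency of 931i cm-1, and along the path the bonds change in one stage. Within the imaginary mode, H6-C6 makes up 51% of the stretching of the three forming and breaking bonds in the imaginary mode, H6-S8 makes up 46% of the stretching of the three forming and breaking bonds in the imaginary mode and C2-O3 makes up 3% of the stretching of the three forming and breaking bonds in the imaginary mode. The optimised structure has an angle H6-C6-C2-O3 of -4° at the transition state.

The distances around the moving hydrogen can now be taken one at a time. On the sulfur side the path ends with H6-S8 measuring 1.35 Å at the product end of the path, and the saddle point has H6-S8 measuring 1.69 Å at the transition state. The forecast of 1.66 Å for H6-S8 turned out 0.03 Å too short, which counts as a hit. On the carbon side the path opens with H6-C6 measuring 1.10 Å at the reactant end of the path, and the saddle point has H6-C6 measuring 1.32 Å at the transition state. The forecast of 1.40 Å for H6-C6 turned out 0.08 Å too long, which counts as a hit. The breaking carbon-oxygen bond starts from C2-O3 measuring 1.42 Å at the reactant end of the path and stands in the saddle point with C2-O3 measuring 1.93 Å at the transition state.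

Bond orders and charges give a second view of the same structure. The charges are IAO charges and the bond orders are of Wiberg's kind, in the IAO basis, at B3LYP-D3(BJ)/def2-SVP. The saddle point has H6-S8 with a bond order of 0.43 at the transition state, H6-C6 with a bond order of 0.47 and C2-O3 with a bond order of 0.40. Around the ring it also has C6-C2 with a bond order of 1.30, O3-C4 with a bond order of 1.45 and C4-S8 with a bond order of 1.29. The oxygen goes from O3 with a charge of -0.30 e at the reactant end of the path to O3 with a charge of -0.39 e at the transition state. The sulfur goes from S8 with a charge of -0.18 e at the reactant end of the path to S8 with a charge of -0.12 e at the transition state.

How far have the bonds come? H6-S8 stands at 44% of its change in bond order, H6-C6 stands at 49% of its change in bond order and C2-O3 stands at 56% of its change in bond order. Comparing the two bonds to H6, at the transition state, H6-C6 and H6-S8 are about equally far along. The three forming and breaking bonds have made 50% of their change in bond order on average at the transition state, and the blind forecast that the transition state would be central holds: the saddle point is central.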